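Notes to self, cycloaddition path. Start at the reactant end, with two separate molecules and every bond still as drawn. One partner is `CC(C)[C:7]#[N+:4][O-:2]`: an isopropyl group on C7, C7 triply bonded to N4, and N4 carrying the formal positive charge next to O2 with the formal negative one. The other partner is `C/[CH:1]=[CH:3]/Cl`: an alkene in which C1 carries the methyl group and C3 carries the chlorine, the two substituents trans across the double bond.

The product is `CC(C)[C:7]1=[N:4][O:2][C@@H:1](C)[C@@H:3]1Cl`, a ring of five atoms. Reading around it gives C7, N4, O2, C1, C3 and back to C7. Two bonds form. C7-C3 is a new bond between the carbon end of the first partner and the chlorine-bearing alkene carbon. O2-C1 is a new bond between the oxygen end and the methyl-bearing carbon. Inside the partners, C7-N4 drops to a double bond, and C3-C1 drops to a single bond. N4-O2 is drawn single on both sides, so I leave it alone. At the transition state the reacting atoms form a ring of five atoms.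

Questions to carry along the path. Where on the path does the transition state lie? How high is it? Where does each of the two new bonds reach its midpoint? Does the path show any break in its course?

Two conventions so that I can still read this later. On bonding, bond orders are Wiberg bond orders in the IAO basis. On energies, unless something else is named, an energy here is an electronic energy at B3LYP-D3(BJ)/def2-SVP in the gas phase, and a barrier is counted from the complex of the two partners.

Now walk. The thing to look at near the start of the stretch is the pair of gaps that must close, carbon to carbon and oxygen to carbon. In the calculation, 4% into the stretch of the path in which the bonds change, the electronic energy at B3LYP-D3(BJ)/def2-SVP in the gas phase stands at 10.4 kcal/mol above the complex of the two partners; C7-C3 is 2.53 Å long (bond order 0.06), O2-C1 is 2.56 Å long (0.06).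

Next, the location of the top. According to the computed path, the transition state lies at 34% of the stretch of the path in which the bonds change. To put that in a word, judged by how far the bond changes have come, the transition state is early. The height of the climb comes out as a barrier in electronic energy above the complex of the two partners at B3LYP-D3(BJ)/def2-SVP in the gas phase that comes to 17.0 kcal/mol. A single-point energy on the same geometries gives a barrier in electronic energy above the complex of the two partners at ωB97M-V/def2-TZVP//B3LYP-D3(BJ)/def2-SVP in the gas phase that comes to 19.7 kcal/mol.

Then the midpoints of the two new bonds, each on its own. For the carbon-carbon contact, C7-C3 is half changed at 46% of the stretch of the path in which the bonds change. For the oxygen-carbon contact, O2-C1 is half changed at 54% of that stretch.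

On the course of the path as a whole, the path has a single stage.

What remains is the product end. Look again at the same two distances and their bond orders, now inside the closed ring, and at where the energy has arrived. At that end, 100% into the stretch of the path in which the bonds change, the electronic energy at B3LYP-D3(BJ)/def2-SVP in the gas phase stands at 29.7 kcal/mol below the complex of the two partners; C7-C3 is 1.54 Å long (bond order 0.98), O2-C1 is 1.61 Å long (0.84).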